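`CC[CH:4]=[N+:5]=[N-:9].C[CH:3]=[S:1]`

The bonds I have to make are C4-S1 and N9-C3, and I read them off `CC[CH:4]=[N+:5]=[N-:9].C[CH:3]=[S:1]>>CC[C@H:4]1[N:5]=[N:9][C@H:3](C)[S:1]1`. The left partner is a chain: C4, N5, N9. C4 carries the ethyl group and one hydrogen. A positive charge is drawn on N5 and a negative charge on N9. The right partner is C3 and S1, held by a double bond, with the methyl group and one hydrogen on C3. No bond is drawn as breaking outright. C4-N5 drops to a single bond. S1-C3 drops to a single bond. S1 ends up on C4 and N9 ends up on C3, so a ring closes. I count it in the drawn product: C4, N5, N9, C3, S1, five atoms. The formal charges are gone from that ring, and C4 and C3 are both drawn with a fixed configuration.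

As drawn, from left to right, this step is a 1,3-dipolar cycloaddition of a diazo compound to a thiocarbonyl group.

Three things stay open for me: where the transition state lies, how high it stands, and how C4-S1 and N9-C3 move against each other. I fix my terms now. By bond order is meant the Wiberg bond order in the IAO basis. Unless something else is named, an energy here is an electronic energy at B3LYP-D3(BJ)/def2-SVP in the gas phase, and a barrier is counted from the complex of the two partners.

Where does the transition state lie? The transition state lies at 37% of the stretch of the path in which the bonds change. How far have the bond changes come there? Judged by how far the bond changes have come at the transition state, 27% on average (under 40% early, over 60% late), the transition state is early; the per cent of the stretch says where it lies on the way, which is another measure. Which of the two new bonds has come further at that point? At the transition state, C4-S1 and N9-C3 are about equally far along.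

How high does that saddle point stand? The calculation gives a 4.0 kcal/mol barrier in electronic energy above the complex of the two partners at B3LYP-D3(BJ)/def2-SVP in the gas phase. Right beside it stands a 4.8 kcal/mol barrier in electronic energy above the complex of the two partners at ωB97M-V/def2-TZVP//B3LYP-D3(BJ)/def2-SVP in the gas phase. I commit to those heights and walk on.

Now I look at C4-S1 and N9-C3. 51% into the stretch of the path in which the bonds change, the electronic energy at B3LYP-D3(BJ)/def2-SVP in the gas phase stands at 2.5 kcal/mol above the complex of the two partners; C4-S1 is 2.39 Å long (bond order 0.46), N9-C3 is 2.10 Å long (0.45). Do C4-S1 and N9-C3 change together or one after the other? Along the path C4-S1 and N9-C3 change together. I mark each bond in turn: C4-S1 is half changed at 54% of the stretch of the path in which the bonds change, and N9-C3 is half changed at 56% of that stretch. Along the path the bonds change in one stage.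

The next place to look is the same pair, C4-S1 and N9-C3. 98% into the stretch of the path in which the bonds change, the electronic energy at B3LYP-D3(BJ)/def2-SVP in the gas phase stands at 23.5 kcal/mol below the complex of the two partners; C4-S1 is 1.99 Å long (bond order 0.89), N9-C3 is 1.53 Å long (0.95). At 98% of that stretch the path is not yet at its end: the energy there lies 4.7 kcal/mol above the minimum at the product end of the path. The path carries a -28.2 kcal/mol reaction energy in electronic energy between the minima at the two ends of the path at B3LYP-D3(BJ)/def2-SVP in the gas phase. For steps of this kind the more reliable ωB97M-V/def2-TZVP puts the reaction energy about 8 kcal/mol lower than B3LYP-D3(BJ)/def2-SVP does, which would make it about -36 kcal/mol for this step.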